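In `COC[C@H:11]1C[NH:3]1>>COC[C-:11]1C[NH2+:3]1` the bond C11-H11 breaks and the bond N3-H11 forms, and these are the two bonds that change. This is the first reaction. In `C[C:7](=[CH2:13])/[C:8](N)=[N:12]\[C:6](=O)[NH2:1]>>C[C:7]1([NH2:1])[CH2:13][C:8]1(N)[N:12]=[C:6]=O`, the second reaction, C8-C13 forms, C7-N1 forms and C6-N1 breaks.

The reactant of the first reaction, `COC[C@H:11]1C[NH:3]1`, is an aziridine: a ring of three atoms made of the nitrogen N3, the carbon C11 and an unlabelled methylene group. N3 carries one hydrogen at the start. C11 carries the hydrogen H11 and, outside the ring, a methoxymethyl group, that is, a methylene group joined through an oxygen to a methyl group. C11 and N3 are direct neighbours in the ring, and H11 passes between two atoms that are already bonded to each other. In the product `COC[C-:11]1C[NH2+:3]1` the ring and the side chain are drawn unchanged. C11 no longer bears a hydrogen and is drawn with a formal negative charge; N3 now carries two hydrogens and is drawn with a formal positive charge. What is there at the end and was absent at the start is a pair of opposite formal charges on neighbouring ring atoms; the atoms other than hydrogen keep all their connections.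

The reactant of the second reaction, `C[C:7](=[CH2:13])/[C:8](N)=[N:12]\[C:6](=O)[NH2:1]`, is an open chain. C7 bears a methyl group, is doubly bonded to the methylene carbon C13 and is singly bonded to C8. C8 bears an amino group and is doubly bonded to N12; these atoms make up an amidine unit. N12 is singly bonded to the carbonyl carbon C6, and C6 bears the amino group N1, a carbamoyl group on the amidine nitrogen. In the course of the reaction N1 leaves C6 and attaches to C7, and C13 attaches to C8. Three other bonds change their order as drawn. C7-C13 drops to a single bond. C8-N12 drops to a single bond. C6-N12 rises to a double bond. The product `C[C:7]1([NH2:1])[CH2:13][C:8]1(N)[N:12]=[C:6]=O` holds a cyclopropane ring of C7, C13 and C8. C7 bears the methyl group and the amino group N1, and C8 bears its original amino group and an isocyanate group built from N12, C6 and the oxygen. At the saddle point the reacting atoms N1, C6, N12, C8, C13 and C7 form a ring of six atoms. New at the end are the carbon ring and the isocyanate group; gone are the alkene, the amidine double bond and the carbamoyl group. All hydrogens remain on the atoms that bore them at the start.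

Side by side, the drawings share some features. Each reactant holds nitrogen that carries hydrogen, each holds one oxygen atom, and a ring of three atoms appears in both equations, on both sides in the first reaction and on the product side alone in the second reaction. They also part in several respects. The first reaction leaves the skeleton of carbon, nitrogen and oxygen untouched and creates formal charges; the second reaction rebuilds its skeleton, turns double bonds into single bonds and a single bond into a double bond, and is drawn free of formal charges on either side. The first reactant is saturated, the second has three double bonds. The group that migrates is a single atom in one case and an amino group of three atoms in the other. Read off the drawings, one or more of the bonds that form or break in the first reaction end at a hydrogen atom, in the second reaction none does; both start from one molecule and end as one.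

All barriers here stand at ωB97M-V/def2-TZVP on geometries from B3LYP-D3(BJ)/def2-SVP in the gas phase; each barrier is counted from the minimum at the reactant end of the path. Zero-point and thermal terms come from a frequency calculation at B3LYP-D3(BJ)/def2-SVP, at 298.15 K. From electronic energy to free energy, the first reaction's barrier in kcal/mol reads 63.6 (electronic energy), 60.1 (zero-point energy added), 60.2 (enthalpy), 60.1 (free energy, harmonic, 1 atm), 60.1 (free energy, low modes after Grimme, 1 M). From electronic energy to free energy, the second reaction's barrier in kcal/mol reads 58.9 (electronic energy), 57.9 (zero-point energy added), 57.0 (enthalpy), 59.8 (free energy, harmonic, 1 atm), 59.0 (free energy, low modes after Grimme, 1 M). From 1 atm to 1 M neither free-energy barrier moves: in each reaction one species becomes one saddle point. What is left of the last step once the standard state is set aside, 0.0 in the first reaction and -0.8 kcal/mol in the second, is the low modes' treatment after Grimme.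

With one hydrogen moved in the aziridine and one amino group moved in the open chain, in electronic energy the first reaction's barrier is the higher by 4.7 kcal/mol, in free energy (low modes after Grimme, 1 M) by 1.1 kcal/mol: the gap has shrunk by 3.6 kcal/mol. Between the computed hydrogen shift and the computed amino-group shift, adding zero-point energy moves the first reaction's barrier by -3.5 and the second reaction's by -1.0 kcal/mol: the first reaction's step is the lower by 2.5 kcal/mol. Nine bonds to hydrogen can be counted off each reactant's drawing, and the first reaction has nine modes above 2,500 cm-1 in the reactant and eight at the saddle point; the second has nine and nine; in both the first count equals the number of bonds to hydrogen atoms. One bond to hydrogen breaks and one forms in the aziridine, while all nine persist in the open-chain amidine, and of the two zero-point steps the modes above 2,500 cm-1 give -4.5 in the first reaction and -0.6 kcal/mol in the second, 3.9 kcal/mol apart, the lower in the first reaction; all other modes together give +1.0 in the first and -0.4 kcal/mol in the second. Across computed pairs in which one partner moves a hydrogen and the other keeps every hydrogen in place, the zero-point step is the lower where a hydrogen is among the atoms whose bonds form or break, as in 79 of 100 pairs of this kind. The modes above 2,500 cm-1 are the stretches of the bonds to hydrogen; in the first reaction the hydrogen whose bond breaks has no such stretch at the saddle point, and that stretch's zero-point energy comes off the barrier. The shift of H11 from C11 to N3 has computed relatives: among the 624 reactions from one molecule, where a hydrogen goes from carbon to nitrogen, the zero-point step has a median of -3.9 and its first and last tenth at -4.9 and -3.1 kcal/mol: the first reaction's, -3.5 kcal/mol, lies between these two tenths. For the migration of the amino group N1 through a ring of six reacting atoms, the second reaction's zero-point step, -1.0 kcal/mol, lies between the first and the last tenth of the 117 reactions from one molecule with no hydrogen among the atoms whose bonds form or break, whose changing bonds close a ring of six: median -2.2, first and last tenth -3.9 and -0.5 kcal/mol.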